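`CN(C)C(=O)[C@H:1]1[CH2:6][O:3][C:4]1=O`

Take the four bonds C1-C4, C6-O3, C1-C6 and O3-C4, and read them in this reaction: `CN(C)C(=O)[C@H:1]1[CH2:6][O:3][C:4]1=O>>CN(C)C(=O)[CH:1]=[CH2:6].O=[C:4]=[O:3]`. The step drawn here, read from left to right, is a loss of carbon dioxide from a beta-lactone ([2+2] cycloreversion to an alkene).

What do you have on the left? You have one molecule, built on a four-membered ring of C1, C6, O3 and C4. Walk round that ring with me. C1 is joined to C6 and to C4. C6 is a methylene carbon with two hydrogens, and it is joined to the ring oxygen O3. O3 is joined to C4, and C4 is joined back to C1. C4 is the carbonyl carbon of the lactone: beyond its two ring bonds, it carries a doubly bonded oxygen outside the ring.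

What sits on C1? It bears one hydrogen and the dimethylamide group, attached through that group's carbonyl carbon, and the nitrogen of the group bears two methyl groups. C1 is the one stereocentre of the molecule, and its configuration is drawn as defined. C6 carries no substituent beyond its hydrogens.

Which bonds go? Two bonds break: C1-C4, a carbon-carbon bond, and C6-O3, a carbon-oxygen bond. Look at the ring and you will see that these two share no atom. The remaining two ring bonds stay, and each changes its order: C1-C6 rises to a double bond, and O3-C4 rises to a double bond.

What stands on the right? There are two molecules. One is an alkene, with C1 bearing its hydrogen and the dimethylamide group, and C6 as a terminal methylene. The other is carbon dioxide, in which C4 bears two doubly bonded oxygens, O3 and the former carbonyl oxygen.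

In this class one molecule passes through the saddle point; level, geometries and harmonic frequencies: B3LYP-D3(BJ)/def2-SVP; an ideal gas, 298.15 K, 1 atm; barriers count from the reactant at its lowest located minimum. From electronic to Gibbs free energy a barrier adds three changes: zero-point energy, thermal enthalpy, and entropy times minus the temperature. 37.5 kcal/mol in electronic energy, 34.2 kcal/mol in free energy: a correction of -3.3 kcal/mol. By itself the entropy term is -0.8 kcal/mol: on one molecule's way to the saddle point, translation and nearly all rotation stay as they were. 170 reactions of the class are counted: their median correction is -2.9 kcal/mol, and four of five run from -3.4 kcal/mol to -2.3 kcal/mol; here it lies inside that range. Among these reactions a correction of -2.9 kcal/mol brought the electronic barrier to the one in free energy, within a margin of 0.6 kcal/mol, in at least four cases in five. 37.5 kcal/mol less 2.9 kcal/mol leaves 34.6 kcal/mol; computed: 34.2 kcal/mol; the gap, 0.4 kcal/mol, lies inside the margin.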